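Student: In `OC1NC=CN1` a hydrogen is said to move from one ring carbon to another; how do I follow that move along its path, and how high is the climb?

Tutor: Start with what the drawing shows. The reactant, with labels `O[CH:5]1N[CH:6]=[CH:3][NH:4]1`, is a ring of five atoms. C5 carries a hydroxyl group and the hydrogen H5, and it sits between two nitrogen atoms, each of which bears a hydrogen of its own. One of them is N4. The other nitrogen links C5 to C6. C6 and C3 are joined by the ring's only double bond, and C3 is bonded to N4. The migrating hydrogen therefore has a nitrogen between its old carbon and its new one.

Now the product, `[H]/[O+]=[C:5]1/N[CH2:6][CH-:3][NH:4]1`. The former H5 stands on C6. C5 is drawn with a double bond to the oxygen, which carries a positive formal charge and keeps its hydrogen. C3 carries a negative formal charge. Reading the two drawings against each other, C5-H5 breaks and C6-H5 forms. The C6-C3 bond drops to a single bond. At the transition state the reacting atoms form a ring of four atoms.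

That leaves several things open. Where do the atoms stand near the start of the stretch in which the bonds change, and what is the energy there? Where on that stretch does the transition state lie? How high is the barrier? Does the path have one stage or several?

Two conventions come before any number. On energies: unless something else is named, an energy here is an electronic energy at B3LYP-D3(BJ)/def2-SVP in the gas phase, and a barrier is counted from the minimum at the reactant end of the path. On bonding: by bond order is meant the Wiberg bond order in the IAO basis.

Look at H5 and its two carbon partners near the reactant end of the stretch: 2% into the stretch of the path in which the bonds change, the electronic energy at B3LYP-D3(BJ)/def2-SVP in the gas phase stands at 32.9 kcal/mol above the minimum at the reactant end of the path; C6-H5 is 2.06 Å long (bond order 0.04), C5-H5 is 1.18 Å long (0.85).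

The next thing to ask about is the top of the path. As for its place, the transition state lies at 53% of the stretch of the path in which the bonds change. In the calculation, judged by how far the bond changes have come, the transition state is central. The two bonds to H5 each have a midpoint of their own: C5-H5 is half changed at 45% of the stretch of the path in which the bonds change, and C6-H5 is half changed at 52% of that stretch. On the shape of the profile, the path runs in one stage.

How high is the top? The path itself has a barrier in electronic energy above the minimum at the reactant end of the path at B3LYP-D3(BJ)/def2-SVP in the gas phase that comes to 70.6 kcal/mol. A second treatment on the same geometries yields a barrier in electronic energy above the minimum at the reactant end of the path at ωB97M-V/def2-TZVP//B3LYP-D3(BJ)/def2-SVP in the gas phase that comes to 71.8 kcal/mol.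

Now pass over the top and look again at H5, this time on the product side, with the same two distances and bond orders in view: 77% into the stretch of the path in which the bonds change, the electronic energy at B3LYP-D3(BJ)/def2-SVP in the gas phase stands at 61.4 kcal/mol above the minimum at the reactant end of the path; C6-H5 is 1.23 Å long (bond order 0.77), C5-H5 is 1.95 Å long (0.13).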